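The question is this: for `CC(C)/[CH:3]=[S+:9]/[O-:1].c1cc([C:6]#[CH:7])co1>>CC(C)[C@@H:3]1[S:9][O:1][CH:7]=[C:6]1c1ccoc1`, how high is the barrier, how long are C3-C6 and O1-C7 at the transition state, and where on the path does that transition state sit?

On seeing the two structures the forecaster reasoned that C3 and O1 should act as the two ends of a dipole and that C6 and C7 should take them up in a single step. As drawn, from left to right, this step is a 1,3-dipolar cycloaddition of a sulfine (a thiocarbonyl oxide) to an alkyne. Partner A is `CC(C)/[CH:3]=[S+:9]/[O-:1]`, which bears O1, C3 and S9, and partner B is `[CH:7]#[C:6]c1ccoc1`, which bears C6 and C7.

The drawing gives the following starting points. C3 carries the isopropyl group and one hydrogen, C6 carries the furan ring, and C7 carries a hydrogen. C3-C6 and O1-C7 form, and C3-S9 drops to a single bond. The triple bond C6-C7 is drawn as a double bond in the product, whose new ring has five atoms: C3, S9, O1, C7 and C6.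

The forecaster argued that the negatively charged O1 should be the most nucleophilic end of the dipole and that C7 should accept its approach. It reasoned that positive character developing at C6 would be stabilised by the furan ring. The forecaster concluded that O1-C7 should therefore be further advanced at the transition state than C3-C6. It judged that the isopropyl group on C3 and the furan ring on C6 would also keep the C3-C6 contact long.

For the height of the barrier, the forecaster thought alkynes stiffer and less polarisable than alkenes. It assumed that the furan ring would be only a weak donor and that the dipole would give up little stabilisation. The forecaster concluded that the barrier should be moderate, neither very low nor prohibitive. For the position of the transition state, it reasoned that two forming bonds, neither close to product length, and a partly assembled ring would place the saddle point in the middle of the path, so that the transition state would be central.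

Now for the calculation. The level is ωB97M-V/def2-TZVP//B3LYP-D3(BJ)/def2-SVP in the gas phase and the energies are given in electronic energy, unless something else is named; a barrier is counted from the complex of the two partners.

The frontier orbitals of the two molecules come next. Partner A has the HOMO of partner A at -6.7 eV at B3LYP-D3(BJ)/def2-SVP and the LUMO of partner A at -1.9 eV at B3LYP-D3(BJ)/def2-SVP. Partner B has the HOMO of partner B at -6.4 eV at B3LYP-D3(BJ)/def2-SVP and the LUMO of partner B at -0.5 eV at B3LYP-D3(BJ)/def2-SVP. The gap from the HOMO of partner B to the LUMO of partner A at B3LYP-D3(BJ)/def2-SVP, 4.5 eV, is smaller than the gap from the HOMO of partner A to the LUMO of partner B at B3LYP-D3(BJ)/def2-SVP, 6.1 eV.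

What does the energy profile look like? The path runs in one stage, and the saddle point on it has a single imaginary frequency of 465i cm-1. The two ends of the path are separated by a -47.9 kcal/mol reaction energy in electronic energy between the minima at the two ends of the path at ωB97M-V/def2-TZVP//B3LYP-D3(BJ)/def2-SVP in the gas phase.

How high is the climb? The calculation gives a barrier in electronic energy above the complex of the two partners at ωB97M-V/def2-TZVP//B3LYP-D3(BJ)/def2-SVP in the gas phase that comes to 27.2 kcal/mol. The blind forecast of 17.0 kcal/mol for the barrier in electronic energy above the complex of the two partners at ωB97M-V/def2-TZVP//B3LYP-D3(BJ)/def2-SVP in the gas phase lies 10.2 kcal/mol under the calculated value.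

The geometry answers the second part of the question. The path ends with C3-C6 measuring 1.52 Å at the product end of the path, and the optimised saddle point has C3-C6 measuring 2.36 Å at the transition state. The forecast of 2.35 Å for C3-C6 is 0.01 Å shorter than the calculated value and counts as a hit.

The new carbon-oxygen bond comes next: the product end of the path has O1-C7 measuring 1.35 Å at the product end of the path, and the optimised saddle point has O1-C7 measuring 1.98 Å at the transition state. The forecast of 2.10 Å for O1-C7 is 0.12 Å longer than the calculated value and counts as a hit.

The imaginary mode involves both contacts. Of the stretching of the two forming bonds in the imaginary mode, C3-C6 makes up 43%.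

That leaves the position of the saddle point on the path. Charges are IAO charges and bond orders are Wiberg bond orders in the IAO basis, at B3LYP-D3(BJ)/def2-SVP. The computed structure carries a bond order of 0.28 for C3-C6 at the transition state and a bond order of 0.39 for O1-C7. The bonds of the original two molecules show a bond order of 1.37 for C3-S9, a bond order of 2.41 for C6-C7 and a bond order of 1.11 for S9-O1. C3-C6 has made 28% of its change in bond order, and O1-C7 has made 34% of its change in bond order. The two forming bonds have made 31% of their change in bond order on average. The blind forecast that the transition state would be central does not hold: the saddle point is early.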